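The first thought on seeing `CS(=O)(=O)[N:2]=[N+:5]=[N-:6].C[C:8](C=O)=[CH2:7]>>CS(=O)(=O)[N:2]1[N:5]=[N:6][CH2:7][C@@:8]1(C)C=O` would be that neither molecule should be a strong donor. The step drawn here, read from left to right, is a 1,3-dipolar cycloaddition of an azide to an alkene. Partner A is `CS(=O)(=O)[N:2]=[N+:5]=[N-:6]`, which bears N2, N5 and N6, and partner B is `[CH2:7]=[C:8](C)C=O`, which bears C7 and C8. The sulfonyl group sits on N2, C8 bears a methyl group and the aldehyde group, and C7 is the methylene end. N2-C8 and N6-C7 form, while C8-C7 and N2-N5 each drop to a single bond, and a ring of five atoms closes.

What has to be known about this step? Three things: how high the climb is, how long the two forming bonds are at the transition state, and how far along the path that point stands. The forecaster's answers come first, and each will need a number to test it.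

The forecaster reasoned that the sulfonyl group made the azide electron-poor and the aldehyde group made the alkene electron-poor. A pair with no strong donor should pay for that in its barrier. The forecaster argued, mistakenly, that N6 should be the most nucleophilic end of partner A; in an azide that end is the substituted nitrogen, here N2. C7 was expected to be the most accessible and most electrophilic carbon because conjugation with the aldehyde would pull density away from it. N2-C8 should stay the longer of the two forming bonds because C8 would become a quaternary centre and N2 would carry the sulfonyl group. The forecaster concluded that the transition state would be central.

Before any energy can be weighed, its terms must be fixed: here the level is ωB97M-V/def2-TZVP//B3LYP-D3(BJ)/def2-SVP in the gas phase, energies are told in free energy (harmonic, 1 M) and a barrier is measured from the separated molecules, save where something else is named. Does the ring lie below the starting molecules at all? Comparing the two ends yields a reaction energy that comes to -9.3 kcal/mol in free energy (harmonic, 1 M) between the separate, relaxed molecules of the two sides at ωB97M-V/def2-TZVP//B3LYP-D3(BJ)/def2-SVP in the gas phase. What, then, does it cost to reach the saddle point, and who pays? The 27.3 kcal/mol of electronic energy to distort partner A, the 10.0 kcal/mol of electronic energy to distort partner B and the electronic interaction energy of -25.6 kcal/mol between them add up to the barrier of 11.7 kcal/mol in electronic energy above the separated molecules at B3LYP-D3(BJ)/def2-SVP in the gas phase. Of the two reshaping costs, the electronic distortion energy of partner B at B3LYP-D3(BJ)/def2-SVP in the gas phase, 10.0 kcal/mol, is smaller than that of partner A, 27.3 kcal/mol. For the height of the climb the calculation gives a 32.7 kcal/mol barrier in free energy (harmonic, 1 M) above the separated molecules at ωB97M-V/def2-TZVP//B3LYP-D3(BJ)/def2-SVP in the gas phase. The blind forecast of 27.0 kcal/mol for the barrier in free energy (harmonic, 1 M) above the separated molecules at ωB97M-V/def2-TZVP//B3LYP-D3(BJ)/def2-SVP in the gas phase was 5.7 kcal/mol too low.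

Now the geometry of the saddle point, one forming bond at a time. The optimised structure has N2-C8 at 2.22 Å at the transition state. The forecast of 2.40 Å for N2-C8 was 0.18 Å too long. Turning to the other forming bond, the structure shows N6-C7 at 2.03 Å. The forecast of 2.05 Å for N6-C7 was 0.02 Å too long, which counts as a hit. What yardstick do these distances have? It comes with N2-C8 at 1.48 Å at the product end of the path and N6-C7 at 1.48 Å.

How far along the path does the saddle point stand? Distances need a second measure beside them, and its terms have to be fixed too: the bond orders are of Wiberg's kind, in the IAO basis and the charges are IAO charges, at B3LYP-D3(BJ)/def2-SVP. Which bonds already in place have to yield while the new ones close? The optimised structure has N2-N5 with a bond order of 1.39 at the transition state, C8-C7 with a bond order of 1.45 and N5-N6 with a bond order of 2.08. As for the new bonds, N2-C8 has covered 27% of the way to its product bond order, and N6-C7 has covered 43% of the way to its product bond order. On average the two forming bonds stand at 35% of their change in bond order. The blind forecast that the transition state would be central does not hold: the transition state is early.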